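Let us put both reactants on the board and read them as drawn. The first is `O[CH:7]=[O:3]`: C7 carries one hydrogen, a hydroxyl group and the doubly bonded oxygen O3. The second is `[CH3:4][CH2:8][OH:5]`: C8 is a methylene carbon that bears the hydroxyl oxygen O5, and next to it sits the methyl carbon C4, one of whose hydrogens we call H4.

Now the fork. Both channels share one motif. O5-C7 forms, C8-O5 breaks, and C7-O3 drops to a single bond. What differs is what is drawn for the two-carbon fragment in the product. In channel 2, written `O[CH:7]=[O:3].[CH3:4][CH2:8][OH:5]>>[CH2:4]=[CH2:8].O[CH:7]([OH:3])[OH:5]`, C4-H4 breaks, H4-O3 forms and C8-C4 rises to a double bond. The products are `C=C` and `OC(O)O`, and the reacting atoms make a ring of six. In channel 1, written `O[CH:7]=[O:3].C[CH2:8][OH:5]>>C[CH2:8][O:3][CH:7](O)[OH:5]`, the new bond is C8-O3. The single product is `C[CH2:8][O:3][CH:7](O)[OH:5]`, and the ring of reacting atoms has four members: C7, O3, C8 and O5.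

What would one say from the structures alone? The forecaster reasoned that moving a saturated carbon between two oxygens within a four-membered array should be very costly. It thought that the angles at that carbon would be poor for a displacement, and that neither oxygen could take up much negative charge without a medium around it. For the other channel the forecaster argued that a six-membered hydrogen transfer should be geometrically comfortable, and that hydrogen would move with greater ease than an alkyl carbon. It reasoned that the new carbon-carbon double bond and the new bonds at the oxygen-bearing carbon would pay back part of the cost of the broken carbon-oxygen bond. The forecaster expected the six-ring channel to have the lower barrier, by a clear margin.

Before we look at the saddle points, one convention: charges are IAO charges and bond orders are Wiberg bond orders in the IAO basis, at B3LYP-D3(BJ)/def2-SVP on the data set's geometries. For channel 2 the calculation gives C4 with a charge of -0.47 e at the transition state of channel 2 and H4 with a charge of 0.26 e. On the bonds there, on average the four forming and breaking bonds stand at 52% of their change in bond order. For channel 1, on average the three forming and breaking bonds stand at 57% of their change in bond order at the transition state of channel 1. Within that four-membered ring, O5-C7 is further along than C8-O3 at the transition state of channel 1, and at the transition state of channel 1, C8-O3 is less advanced than C8-O5. On where the saddle points stand, the transition state is central in both channels.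

Now we need energies, and here energies are given in electronic energy at B3LYP-D3/TZVP in the gas phase, unless something else is named, and a barrier is counted from the separate reactants, each as the data set optimised it on its own. The energies are the RGD1 data set's own, at B3LYP-D3/TZVP; the set assigned each saddle point to its reaction with a trained classifier and reports no path followed from any of them at a DFT level; bond orders and charges are ours, at B3LYP-D3(BJ)/def2-SVP on the data set's geometries. On which barrier is which: the blind forecast that channel 2 would have the lower barrier holds: the barrier in electronic energy at B3LYP-D3/TZVP in the gas phase (above the separate reactants, each as the data set optimised it on its own) on channel 1, 64.5 kcal/mol, is higher than that on channel 2, 54.9 kcal/mol. On the size of the gap: the blind forecast of 15.0 kcal/mol for the gap by which channel 2 would lie below the other, both barriers taken in electronic energy at B3LYP-D3/TZVP in the gas phase (above the separate reactants, each as the data set optimised it on its own), came out 5.4 kcal/mol too large. From the calculation, the barrier in electronic energy at B3LYP-D3/TZVP in the gas phase (above the separate reactants, each as the data set optimised it on its own) of channel 2 lies 9.6 kcal/mol below that of channel 1. No winner is named among these channels: the data set holds further channels from this reactant that are not told here.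

What sets the two saddle points apart? We take one question at a time. At the carbon that O5 attacks, the charge on C7 at the transition state of channel 1, 0.45 e, and that at the transition state of channel 2, 0.46 e, are about the same. At the former carbonyl oxygen, the charge on O3 at the transition state of channel 1, -0.58 e, is more negative than that at the transition state of channel 2, -0.55 e. On how evenly the bonds share the change, the synchronicity at the transition state of channel 2, 0.89, is larger than that at the transition state of channel 1, 0.81. And for the two product sides, the reaction energy in electronic energy at B3LYP-D3/TZVP in the gas phase (between the molecules of the two sides, each as the data set optimised it on its own) on channel 1, -3.7 kcal/mol, is lower than that on channel 2, 13.5 kcal/mol.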